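`CC[C@@:8]1(c2cc(F)cc(F)c2)[CH2:7][C:9](=O)[O:5]1>>CC[C:8](c1cc(F)cc(F)c1)=[O:5].O=[C:9]=[CH2:7]`

`CCC[C@:8]1(CC)[CH2:7][C:9](=O)[O:5]1>>CCC[C:8](CC)=[O:5].O=[C:9]=[CH2:7]`

One class holds both reactions shown: taken from left to right as drawn, either one is a [2+2] cycloreversion of a beta-lactone to a ketene and a carbonyl compound.

One group is changed between the two structures: the 3,5-difluorophenyl member carries a 3,5-difluorophenyl group on C8, and the propyl member carries a propyl group on that atom. On the left-hand side of each reaction stands one molecule, a beta-lactone. Its ring is four-membered. The ring runs from O5 to C8, on to C7 and C9, and back to O5; C7 is a methylene carbon and C9 a carbonyl carbon. On the right-hand side of each reaction stand two molecules, a ketone and ketene. For both members the account of bonds is the same. C7-C8 breaks and O5-C9 breaks. C8-O5 rises to a double bond, which is the carbonyl group of the ketone. C7-C9 rises to a double bond, which joins the methylene carbon to the carbonyl carbon of ketene. The changed group stands directly on C8, an atom whose bonds change, on both sides of the reaction. On the left-hand side C8 is a ring carbon bonded to O5 and C7; on the right-hand side it is the carbonyl carbon of the ketone. The ketone therefore carries the changed group, and ketene, identical in the two members, does not.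

Only the medium changes; the reaction energies stay electronic and at B3LYP-D3(BJ)/def2-SVP; both reaction energies are defined alike: the difference between the separate, relaxed molecules of the two sides, with the left-hand side subtracted; lower means more negative or less positive, and a lower member is named only where the two differ by more than 1.0 kcal/mol; the structures of reactants and products were optimised once, in the gas phase, and both media use them.

The 3,5-difluorophenyl member has a reaction energy of 26.3 kcal/mol in the gas phase, the propyl member one of 27.5 kcal/mol; the 3,5-difluorophenyl member's reaction energy is the lower of the two, by 1.2 kcal/mol.

Taken in a conductor-like polarizable continuum model of acetonitrile, the reaction energy is 26.5 kcal/mol in the 3,5-difluorophenyl member's case and 27.9 kcal/mol in the propyl member's; the two differ by 1.4 kcal/mol, with the 3,5-difluorophenyl member the lower.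

The difference, the propyl member's reaction energy less the 3,5-difluorophenyl member's, is itself a reaction energy: that of a formal exchange, the propyl member's reaction run forwards and the 3,5-difluorophenyl member's run backwards.

Between the gas phase and the conductor-like model of acetonitrile the shifts in reaction energy are +0.2 kcal/mol for the 3,5-difluorophenyl member, +0.4 kcal/mol for the propyl member; the difference between the two changes by 0.2 kcal/mol, from +1.2 kcal/mol to +1.4 kcal/mol.

For this class the count runs over 170 pairs, which draw on 138 reactions: one reaction energy shifts by 0.4 kcal/mol and a pair's difference by 0.5 kcal/mol (median sizes); in eight pairs out of ten the difference changes by 1.0 kcal/mol at most; a lower member can be named in the gas phase in 136 pairs: in the conductor-like model of acetonitrile the same member is lower in 129, the other in none, and the call is too close in 7; that count includes this pair.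

If a further pair from the class is to be judged, the difference in the gas phase is kept as the estimate in the conductor-like model of acetonitrile, with 1.0 kcal/mol either way covering eight cases out of ten; the lower member stays the lower in 129 of 136 pairs that can be ranked; for a single reaction energy the median shift, 0.4 kcal/mol, is not above the 0.5 kcal/mol by which a difference changes; the counts compare one setting with the other and give no verdict on the continuum model.

This pair: a change of 0.2 kcal/mol in the difference, within the 1.0 kcal/mol that covers eight pairs in ten; the ranking is the same both times: the 3,5-difluorophenyl member lies lower in the gas phase and in the conductor-like model of acetonitrile.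

How often such an estimate holds was counted on some computed cases of the class; for further cases it may hold less often.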